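`[H]/[N:7]=[O+:2]/[CH2-:4].C[C:9](N)=[CH2:3]`

Let us start with the bonds, and you can follow along on the labelled structures. Two bonds have to be made: C9-C4 forms, and C3-N7 forms. No bond of the drawn structures is broken outright. The whole change, with labels on the reacting atoms, is `[H]/[N:7]=[O+:2]/[CH2-:4].C[C:9](N)=[CH2:3]>>C[C:9]1(N)[CH2:3][NH:7][O:2][CH2:4]1`.

Who are the partners? One is `[H]/[N:7]=[O+:2]/[CH2-:4]`, a chain of three heavy atoms: N7 carries a hydrogen, O2 sits in the middle with a formal positive charge, and C4 is a methylene end with a formal negative charge. The other is `C[C:9](N)=[CH2:3]`, an alkene in which C9 carries a methyl group and an amino group while C3 is a plain methylene end. What comes out? It is `C[C:9]1(N)[CH2:3][NH:7][O:2][CH2:4]1`, a ring of five atoms. Walk round it: C9, C3, N7, O2, C4 and back to C9. The alkene bond C9-C3 drops to a single bond in the product as drawn, and so does the N7-O2 double bond.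

Now you have the questions that the drawing leaves open. How high is the barrier? Where on the path does the transition state lie? Does the path run in one stage or in several? And how do C9-C4 and C3-N7 stand relative to each other at the top?

Two conventions come next, each said once. For the bonds, the bond orders are of Wiberg's kind, in the IAO basis. For the energies, the level is B3LYP-D3(BJ)/def2-SVP in the gas phase and the energies are given in electronic energy, unless something else is named; a barrier is counted from the complex of the two partners.

Begin near the reactant end and look at the two gaps that must close, the one from C9 to C4 and the one from C3 to N7. How wide are they, and what does the energy say there? In the calculation, 25% into the stretch of the path in which the bonds change, the electronic energy at B3LYP-D3(BJ)/def2-SVP in the gas phase stands at 9.7 kcal/mol above the complex of the two partners; C9-C4 is 2.59 Å long (bond order 0.13), C3-N7 is 2.58 Å long (0.15).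

Where is the top of the climb? As computed, the transition state comes at 37% of the stretch of the path in which the bonds change. How is that position to be judged? Here judged by how far the bond changes have come, the transition state is early. And the height? The path's own top corresponds to a 10.5 kcal/mol barrier in electronic energy above the complex of the two partners at B3LYP-D3(BJ)/def2-SVP in the gas phase. A second level on the same geometries yields a 10.7 kcal/mol barrier in electronic energy above the complex of the two partners at ωB97M-V/def2-TZVP//B3LYP-D3(BJ)/def2-SVP in the gas phase.

What about the two new bonds at that point? The bond orders show that at the transition state, C3-N7 and C9-C4 are about equally far along. You can also ask where each bond passes the midpoint of its own change. For the carbon-carbon bond, C9-C4 reaches half of its change at 57% of the stretch of the path in which the bonds change. For the carbon-nitrogen bond, C3-N7 reaches half of its change at 55% of that stretch.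

Is there any resting place on the way, an intermediate where the ring is still open on one side? On this question the path runs in one stage.

Finally, move on toward the product end and look at the same two distances again, and at the energy relative to the complex. On the product side of the top, 74% into the stretch of the path in which the bonds change, the electronic energy at B3LYP-D3(BJ)/def2-SVP in the gas phase stands at 10.2 kcal/mol below the complex of the two partners; C9-C4 is 1.93 Å long (bond order 0.72), C3-N7 is 2.00 Å long (0.77).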